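Start with what hangs on the reacting atoms, as drawn: `Clc1cccc([C:2]#[C:1][CH2:4][O:3][CH:6]=[CH2:5])c1>>Clc1cccc([C:2]([CH2:5][CH:6]=[O:3])=[C:1]=[CH2:4])c1`. C2 carries a benzene ring, and that ring has a chlorine meta to C2; no reacting atom bears the chlorine itself. C2 is triple-bonded to C1, which has no hydrogen and whose other neighbour is C4, a methylene. C4 is bonded to O3, the ether oxygen. On its other side O3 carries a vinyl group: C6 bears one hydrogen, and C5 is the methylene end of the C5-C6 double bond. The reactant `[CH2:5]=[CH:6][O:3][CH2:4][C:1]#[C:2]c1cccc(Cl)c1` is therefore a propargyl vinyl ether with the aryl group on C2.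

The step drawn here, read from left to right, is a propargyl Claisen-type [3,3]-sigmatropic rearrangement to an allene.

Read the chain C2, C1, C4, O3, C6, C5 from one end to the other. C5-C2 forms between its two ends, and O3-C4 breaks in its middle. Those are the only sigma connections made or lost. The other four chain bonds change order as drawn: C6-O3 rises to a double bond, C5-C6 drops to a single bond, C4-C1 rises to a double bond, and C1-C2 goes from triple to double. At the saddle point the reacting atoms form a ring of six atoms. No hydrogen changes its carbon: C4 and C5 are methylenes on both sides, and C6 keeps its one hydrogen.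

New in the product `[CH2:4]=[C:1]=[C:2]([CH2:5][CH:6]=[O:3])c1cccc(Cl)c1` are the allene C2=C1=C4, with C4 as its methylene end, and the aldehyde at C6, with O3 as its carbonyl oxygen. C2 now bears the aryl group and C5, the methylene that links it to C6.

Gas phase, electronic energies, barriers from the reactant at its lowest located minimum; the geometries come from B3LYP-D3(BJ)/def2-SVP.

33.5 kcal/mol at B3LYP/def2-SVP, 29.5 kcal/mol at B3LYP-D3(BJ)/def2-SVP: this step's barrier moves by -4.0 kcal/mol between the two.

Its class, 112 steps computed alike, has a median of -2.3 kcal/mol for that change, with eight of ten from -3.9 kcal/mol to -1.1 kcal/mol: this step lies under the lower end of that span.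

The barrier at B3LYP/def2-SVP with the class's median added came within 1.6 kcal/mol of the barrier at B3LYP-D3(BJ)/def2-SVP in eight of ten or more of these steps: allow for as much on a next step of the class.

This step's own sum, 31.2 kcal/mol, misses its barrier at B3LYP-D3(BJ)/def2-SVP by 1.7 kcal/mol: more than the allowance; taken as it is, the barrier at B3LYP/def2-SVP misses that at B3LYP-D3(BJ)/def2-SVP by 4.0 kcal/mol; this step is itself among the 112 steps counted.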